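`CC[N+:5](=[CH2:1])[C-:7](C#N)[C:2](C1CCC1)=[O:4]`

One bond has to be made here: C1-O4, between the methylene carbon and the carbonyl oxygen. No bond is drawn as breaking outright. In the drawing, N5-C1 drops to a single bond, C2-O4 drops to a single bond, and C7-C2 rises to a double bond. The reaction as drawn is `CC[N+:5](=[CH2:1])[C-:7](C#N)[C:2](C1CCC1)=[O:4]>>CC[N:5]1[CH2:1][O:4][C:2](C2CCC2)=[C:7]1C#N`. As drawn, from left to right, this step is a ring closure of an acyl azomethine ylide to a 4-oxazoline.

Start with the left side. N5 carries the ethyl group and the formal positive charge, and it is double-bonded to the methylene carbon C1. Its other ring-to-be neighbour, C7, carries the formal negative charge and the cyano group. C7 is also joined to C2, the carbonyl carbon, which holds the cyclobutane ring and the oxygen O4. On the right side the formal charges are gone. The product holds a five-membered ring with one nitrogen and one oxygen in it. The cyclobutane ring, the cyano group and the ethyl group are drawn unchanged on both sides.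

What the drawing leaves open is where the transition state lies, how high it stands and how the new bond grows along the way. The level is B3LYP-D3(BJ)/def2-SVP in the gas phase, the energies are given in electronic energy and a barrier is counted from the minimum at the reactant end of the path, unless something else is named, and by bond order is meant the Wiberg bond order in the IAO basis.

For the path itself, the two atoms to watch are C1 and O4. The point at 3% of the stretch of the path in which the bonds change has an electronic energy at B3LYP-D3(BJ)/def2-SVP in the gas phase of 6.5 kcal/mol above the minimum at the reactant end of the path, with 2.44 Å for C1-O4 (bond order 0.14). The path has a single stage.

Where does the transition state lie? 51% of the stretch of the path in which the bonds change lies before the transition state. How high is it? The climb comes out as a 9.1 kcal/mol barrier at B3LYP-D3(BJ)/def2-SVP in the gas phase, in electronic energy, above the minimum at the reactant end of the path. Beside it stands a 7.2 kcal/mol barrier at ωB97M-V/def2-TZVP//B3LYP-D3(BJ)/def2-SVP in the gas phase, in electronic energy, above the minimum at the reactant end of the path.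

How far has the bond change come at the transition state? Judged by how far the bond change has come at the transition state, 36% (under 40% early, over 60% late), the transition state is early; the per cent of the stretch says where it lies on the way, which is another measure. Where along the stretch does C1-O4 reach the midpoint of its change? C1-O4 reaches half of its change at 62% of the stretch of the path in which the bonds change.

Back to C1 and O4 once more. The point at 73% of the stretch of the path in which the bonds change has an electronic energy at B3LYP-D3(BJ)/def2-SVP in the gas phase of 6.6 kcal/mol above the minimum at the reactant end of the path, with 1.77 Å for C1-O4 (bond order 0.62). From the point at 73% of that stretch the energy has 9.3 kcal/mol yet to fall to the minimum at the product end of the path. The step as a whole has a reaction energy of -2.7 kcal/mol at B3LYP-D3(BJ)/def2-SVP in the gas phase, in electronic energy, between the minima at the two ends of the path.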